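`N1[C@@H]([C:8]#[N:2])[CH2:9][N:1]=[CH:4]1`

Notes to self on a skeletal rearrangement. The bonds that change as drawn: N2-N1 forms, C9-C4 forms, and C9-N1 breaks. That is two bonds made and one given up, all in the same step.

The starting material is `N#C[C@H]1CN=CN1`, with labels `N1[C@@H]([C:8]#[N:2])[CH2:9][N:1]=[CH:4]1`. It is a five-membered ring holding two nitrogens. N1 is the ring nitrogen drawn with a double bond to C4, and on its other side N1 is bonded to the methylene carbon C9. The ring carbon next to C9 carries the cyano group, whose carbon is C8 and whose nitrogen is N2. The second ring nitrogen bears a hydrogen and links C4 to the carbon with the cyano group.

The product is `C1#[N+][N-][C@@H]2C[C@H]1N2`, with labels `N1[C@H]2[C:8]#[N+:2][N-:1][C@@H:4]1[CH2:9]2`. Here the methylene carbon C9 is attached to C4, and N1 is attached to N2. As drawn, N2 has a formal positive charge and N1 a formal negative one, and the skeleton is bicyclic. The whole reaction with labels: `N1[C@@H]([C:8]#[N:2])[CH2:9][N:1]=[CH:4]1>>N1[C@H]2[C:8]#[N+:2][N-:1][C@@H:4]1[CH2:9]2`. In effect C9 moves from N1 over to its neighbour C4, while the end of the cyano group takes hold of N1. The reacting atoms make a ring of seven atoms at the transition state.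

Questions I want answered while walking along the path. How high is the climb? Where on the path does the transition state lie? Do the two new bonds change together, or one after the other?

Conventions, so that I do not have to look them up again: bond orders are Wiberg bond orders in the IAO basis; and barriers are counted from the minimum at the reactant end of the path; unless something else is named they are given in electronic energy, in the gas phase, at B3LYP-D3(BJ)/def2-SVP.

Start near the reactant end of the stretch. The things to look at there are the gap between the two nitrogens, the gap between C9 and C4, and the state of the old bond from C9 to N1. The calculation gives a snapshot: 2% into the stretch of the path in which the bonds change, the electronic energy at B3LYP-D3(BJ)/def2-SVP in the gas phase stands at 55.7 kcal/mol above the minimum at the reactant end of the path; N2-N1 is 2.05 Å long (bond order 0.18), C9-C4 is 2.18 Å long (0.02), C9-N1 is 1.51 Å long (0.97).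

Next stop is the top of the path. The same three contacts are worth checking again, with an eye on where the methylene carbon sits between its old partner and its new one. According to the calculation, 66% into that stretch the energy stands at 143.9 kcal/mol; N2-N1 is 1.34 Å long (bond order 1.31), C9-C4 is 2.08 Å long (0.45), C9-N1 is 2.08 Å long (0.32).

On where the top lies, the transition state lies at 66% of the stretch of the path in which the bonds change. As a verdict on its character, judged by how far the bond changes have come, the transition state is late.

Is there any resting place on the way, or is it one continuous event? The calculation says that the path has a single stage.

Now the height. The path's own top corresponds to a barrier of 143.9 kcal/mol in electronic energy above the minimum at the reactant end of the path at B3LYP-D3(BJ)/def2-SVP in the gas phase. A single-point check on the same geometries gives a barrier of 145.8 kcal/mol in electronic energy above the minimum at the reactant end of the path at ωB97M-V/def2-TZVP//B3LYP-D3(BJ)/def2-SVP in the gas phase.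

That leaves the sequence of the two new bonds. At the top of the path, N2-N1 is further along than C9-C4 at the transition state. Over the whole course, along the path C9-C4 lags behind N2-N1.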